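How close can somebody come to the barrier and the transition state of this step from the structures alone?

Start with what the forecaster could see: the structures, the bonds that change, the level, the medium and what was asked. It could see no number of the calculation. Here is the reaction as drawn: `[CH:1]#[N+:9][S-:3].N#CC[C:7]1=[CH:6]CCCC1>>N#CC[C@:7]12CCCC[C@H:6]1[CH:1]=[N:9][S:3]2`. As drawn, from left to right, this step is a 1,3-dipolar cycloaddition of a nitrile sulfide to an alkene. Partner A is `[CH:1]#[N+:9][S-:3]`, which bears C1, S3 and N9, and partner B is `N#CC[C:7]1=[CH:6]CCCC1`, which bears C6 and C7.

Read the two molecules slowly. Partner A is a chain of three heavy atoms, with C1 at one end, N9 in the middle and S3 at the other end. N9 bears the formal positive charge and S3 the formal negative charge. Partner B is a six-membered ring with a double bond between C6 and C7. C6 bears one hydrogen, and C7 bears the cyanomethyl group. Two bonds form, C1-C6 and S3-C7. C6-C7 drops to a single bond, and C1-N9 drops from a triple to a double bond. The product carries a new five-membered ring fused to the six-membered one.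

Now the reasoning from those structures. The forecaster expected a reactive dipole and a narrow frontier gap to keep the barrier down. It thought the substitution at C7 would add to that barrier. The forecaster reasoned that a carbon-sulfur bond would be long by nature, so S3-C7 should stay the wider contact at the transition state. C1-C6 should be the closer contact. The forecaster reasoned that two new sigma bonds at the expense of two pi bonds should make the step strongly exothermic. It concluded that the transition state should be early.

Let us turn to the calculation. In what follows, energies are given in electronic energy at ωB97M-V/def2-TZVP//B3LYP-D3(BJ)/def2-SVP in the gas phase, unless something else is named, and a barrier is counted from the separated molecules. The first barrier to look at is a 6.8 kcal/mol barrier in electronic energy above the separated molecules at B3LYP-D3(BJ)/def2-SVP in the gas phase. Next comes a 12.1 kcal/mol barrier in electronic energy above the separated molecules at ωB97M-V/def2-TZVP//B3LYP-D3(BJ)/def2-SVP in the gas phase. The blind forecast of 12.0 kcal/mol for the barrier in electronic energy above the separated molecules at ωB97M-V/def2-TZVP//B3LYP-D3(BJ)/def2-SVP in the gas phase was 0.1 kcal/mol too low, which counts as a hit.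

What does each molecule pay to reach that point? Here the electronic distortion energy of partner B at B3LYP-D3(BJ)/def2-SVP in the gas phase, 8.4 kcal/mol, is smaller than that of partner A, 15.1 kcal/mol. Between the two distorted molecules the calculation has an electronic interaction energy of -16.6 kcal/mol between the two distorted partners at the transition state at B3LYP-D3(BJ)/def2-SVP in the gas phase.

Now take the carbon end of the new ring. At the end of the path stands C1-C6 measuring 1.52 Å at the product end of the path, and the optimised saddle point has C1-C6 measuring 2.18 Å at the transition state. The forecast of 2.20 Å for C1-C6 was 0.02 Å too long, which counts as a hit.

The sulfur end is next. The path ends with S3-C7 measuring 1.87 Å at the product end of the path, and the saddle point has S3-C7 measuring 2.85 Å at the transition state. The forecast of 2.65 Å for S3-C7 was 0.20 Å too short.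

How far have the bonds come by then? For this question, charges are IAO charges and bond orders are Wiberg bond orders in the IAO basis, at B3LYP-D3(BJ)/def2-SVP. The computed saddle point carries a bond order of 0.31 for C1-C6 at the transition state and a bond order of 0.22 for S3-C7. It also holds a bond order of 2.22 for C1-N9 and a bond order of 1.58 for C6-C7. Put as progress, C1-C6 has covered 31% of the way to its product bond order, and S3-C7 has covered 23% of the way to its product bond order. The two forming bonds have made 27% of their change in bond order on average. The same structure has a synchronicity of 0.85 at the transition state. Along the path the bonds change in one stage. Charge moves as well: partner B has given up 0.04 e of charge at the transition state, and partner A has taken up 0.04 e of charge at the transition state.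

On the place of the saddle point along the path: the blind forecast that the transition state would be early holds: the saddle point is early.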